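`C1CC([NH2+:1][BH3-:6])C1.[CH2:9]=[O:5]`

Two bonds have to be made, H1-O5 and H6-C9, and two broken, H1-N1 and B6-H6, in `C1CC([NH2+:1][BH3-:6])C1.[CH2:9]=[O:5]>>C1CC([NH:1][BH2:6])C1.[CH3:9][OH:5]`. The step drawn here, read from left to right, is a transfer of two hydrogens from an amine borane to a carbonyl group. The left side holds the amine borane `[BH3-:6][NH2+:1]C1CCC1`, whose nitrogen stands on a four-membered carbon ring, and formaldehyde `[CH2:9]=[O:5]`. The right side holds the aminoborane `[BH2:6][NH:1]C1CCC1` and methanol `[CH3:9][OH:5]`. In the amine borane, N1 is drawn with a formal positive charge and two hydrogens, H1 among them, and B6 with a formal negative charge and three hydrogens, H6 among them. In the aminoborane, N1 and B6 are drawn with no formal charge, N1 with one hydrogen and B6 with two. In formaldehyde, C9 carries two hydrogens and a double bond to O5, and O5 carries no hydrogen. C9-O5 drops to a single bond, and in methanol C9 bears three hydrogens, the former H6 among them, while O5 bears the former H1. Both reaction energies are taken between the separate, relaxed molecules of the two sides, the reactant side's energy being taken off the product side's; throughout this class two molecules become two others; the level is B3LYP-D3(BJ)/def2-SVP in the gas phase, for geometries and harmonic frequencies too; each species counts as an ideal gas at 1 atm, 298.15 K. The electronic reaction energy of this step, -25.9 kcal/mol, becomes -24.8 kcal/mol in free energy: the correction amounts to +1.1 kcal/mol. The correction splits into +1.7 kcal/mol from zero-point energy and thermal enthalpy and -0.6 kcal/mol from the entropy term. Taking every class together, over 2,071 computed steps in which two molecules become two others, none larger than 23 non-hydrogen atoms, the correction has a median of +1.9 kcal/mol, and four in five lie between +0.1 kcal/mol and +3.7 kcal/mol; for a similar step of a class not counted here: add 1.9 kcal/mol to its electronic reaction energy; margin 1.8 kcal/mol. A step run backwards has the opposite correction, though, so that estimate holds only for steps like those counted. For the 296 steps counted in this class alone the correction has a median of +2.2 kcal/mol and spans +1.1 kcal/mol to +2.9 kcal/mol in four cases of five; the step told here stands at the lower end of that range. The class's rule gives a further step's reaction energy in free energy as its electronic reaction energy plus 2.2 kcal/mol, give or take 1.1 kcal/mol (how far that range reaches from its median); what the margin covers is the correction's spread, not the error of a reaction energy. Worked on this step, the rule by the count of molecules gives -24.0 kcal/mol; computed: -24.8 kcal/mol; 0.8 kcal/mol apart, inside the count's margin of 1.8 kcal/mol. Worked with the class's median, -25.9 kcal/mol plus 2.2 kcal/mol comes to -23.7 kcal/mol, 1.1 kcal/mol from the computed -24.8 kcal/mol, inside the class's margin of 1.1 kcal/mol; of the two the rule by the count of molecules lands nearer.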